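`CC[C:8]([CH2:2]C)([O-:9])[C:1](C(F)(F)F)=[O:6]`

C8 carries the alkoxide oxygen O9 and two ethyl groups, one of them bound through its methylene carbon C2. Next to it stands C1, a carbonyl carbon bearing O6 and a trifluoromethyl group. The reaction as drawn is `CC[C:8]([CH2:2]C)([O-:9])[C:1](C(F)(F)F)=[O:6]>>CC[C:8](=[O:9])[C@@:1](C(F)(F)F)([CH2:2]C)[O-:6]`. As drawn, from left to right, this step is an alpha-ketol rearrangement of an alkoxide, a carbon group passing from the carbinol carbon to the carbonyl carbon. C2-C1 forms and C8-C2 breaks in the same step. O9-C8 rises to a double bond and C1-O6 drops to a single bond, and the formal negative charge passes from O9 to O6. The second ethyl group stays on C8, and the trifluoromethyl group stays on C1. How high is the saddle point that separates these two structures? Is its height one number, or does it depend on the kind of energy quoted? How far does each kind of energy move it from the bare electronic value, and in which direction?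

Unless the sentence names something else, read every energy as electronic energy at ωB97M-V/def2-TZVP on geometries from B3LYP-D3(BJ)/ma-def2-SVP (with p functions on hydrogen) in a conductor-like polarizable continuum model of water and every barrier as measured from the reactant at its lowest located minimum; the geometries were optimised in that medium too. The starting figure, in bare electronic energy, is a barrier of 17.5 kcal/mol above the reactant at its lowest located minimum, in electronic energy at ωB97M-V/def2-TZVP//B3LYP-D3(BJ)/ma-def2-SVP (with p functions on hydrogen) in a conductor-like polarizable continuum model of water. With zero-point energy included, the saddle point stands at a barrier of 15.9 kcal/mol above the reactant at its lowest located minimum, in electronic energy with zero-point energy at ωB97M-V/def2-TZVP//B3LYP-D3(BJ)/ma-def2-SVP (with p functions on hydrogen) in a conductor-like polarizable continuum model of water. The enthalpy of activation is the enthalpy difference between the saddle point and the reactant minimum, with zero-point and thermal energy included alongside the electronic energy. The calculation places it at a barrier of 15.9 kcal/mol above the reactant at its lowest located minimum, in enthalpy at ωB97M-V/def2-TZVP//B3LYP-D3(BJ)/ma-def2-SVP (with p functions on hydrogen) in a conductor-like polarizable continuum model of water. Free energy with harmonic modes comes to a barrier of 15.9 kcal/mol above the reactant at its lowest located minimum, in free energy (harmonic, 1 atm) at ωB97M-V/def2-TZVP//B3LYP-D3(BJ)/ma-def2-SVP (with p functions on hydrogen) in a conductor-like polarizable continuum model of water. At B3LYP-D3(BJ)/ma-def2-SVP (with p functions on hydrogen) in a conductor-like polarizable continuum model of water, free energy (harmonic, 1 atm) in place of electronic energy lowers the barrier, counted from the reactant at its lowest located minimum, by 1.6 kcal/mol. The treatment of low modes is the next setting, and it yields a barrier of 15.9 kcal/mol above the reactant at its lowest located minimum, in free energy (low modes after Grimme, 1 atm) at ωB97M-V/def2-TZVP//B3LYP-D3(BJ)/ma-def2-SVP (with p functions on hydrogen) in a conductor-like polarizable continuum model of water. The standard state is the last setting in this series, and the computed figure there is a barrier of 15.9 kcal/mol above the reactant at its lowest located minimum, in free energy (low modes after Grimme, 1 M) at ωB97M-V/def2-TZVP//B3LYP-D3(BJ)/ma-def2-SVP (with p functions on hydrogen) in a conductor-like polarizable continuum model of water.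

The step ends with C1 bearing O6 as the alkoxide oxygen, the trifluoromethyl group and the migrated ethyl group. The step has a reaction energy of -12.9 kcal/mol between the minima at the two ends of the path, in electronic energy at ωB97M-V/def2-TZVP//B3LYP-D3(BJ)/ma-def2-SVP (with p functions on hydrogen) in a conductor-like polarizable continuum model of water. It also has a reaction energy of -11.8 kcal/mol between the minima at the two ends of the path, in electronic energy at B3LYP-D3(BJ)/ma-def2-SVP (with p functions on hydrogen) in a conductor-like polarizable continuum model of water.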